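What does the transition state of this step look like, and what does it cost?

The step, with labels on the reacting atoms, is `c1(C(F)(F)F)cc(ccc1)CCSc1cccc2[C@@H](CCc12)NC[C:4]#[CH:1].c1c(ccc(OC)c1)[N:3]=[N+:5]=[N-:2]>>c12CC[C@@H](NC[c:4]3[n:2][n:5][n:3](-c4ccc(OC)cc4)[cH:1]3)c1cccc2SCCc1cccc(C(F)(F)F)c1`. The reaction is a cycloaddition of an azide to a terminal alkyne that gives the 1,4-triazole.

Begin with the structures. C1 is the terminal alkyne carbon and bears one hydrogen. C4 is its partner in the triple bond and bears a methylene group, and that methylene group joins a secondary amine nitrogen. The nitrogen sits on a five-membered carbocycle fused to a benzene ring. That benzene ring bears a sulfur atom, and a two-carbon chain links the sulfur to a second benzene ring with a trifluoromethyl group. In the anisyl azide, N3 is bonded to the benzene ring, para to the methoxy group; N5 is the central nitrogen, with a formal positive charge; N2 is the terminal nitrogen, with a formal negative charge. C1-N3 forms and C4-N2 forms. In the product C1, C4, N2, N5 and N3 make up the triazole ring, with the anisyl ring on N3, the hydrogen on C1 and the methylene group on C4.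

For the questions that remain, GFN2-xTB yielded both the charges and the Wiberg bond orders. How long are the two new bonds at the transition state, and has one of them come further than the other? What has become of C1-C4, and of N3-N5 and N5-N2 in the azide? Which partner gives electrons? The energies and geometries stem from OrbMol v2 (a neural network potential). The potential imitates ωB97M-V with def2-TZVPD. A small network trained on like steps at the potential's target DFT level corrected geometries and energies alike.

In the optimised structure, C1-N3 in the transition state, 2.15 Å, and C4-N2, 2.13 Å, are about the same. For comparison, the calculation gives a C1-N3 separation of 1.35 Å at the path's end and C4-N2 at 1.36 Å at the path's product end. The new bonds carry a bond order of 0.25 for C1-N3 at the saddle point and a bond order of 0.27 for C4-N2. The alkyne bond shows a bond order of 2.58 for C1-C4. The azide nitrogens show a bond order of 1.42 for N3-N5 and a bond order of 2.09 for N5-N2. As for the electrons, the substrate has given up electron density at the transition state, and the anisyl azide has taken up electron density at the transition state.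

How large is the barrier, and where does the step finish? As to the cost, counting starts at the complex of both partners, in gas-phase electronic energy. This step has a barrier that comes to 24.9 kcal/mol. For the step as a whole, the computation yields a reaction energy that comes to -68.6 kcal/mol from the first minimum to the last. The start is one located arrangement of the partners, in one conformer, which need not be the lowest.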